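`C=[C:8]=[C:6](O)[C:7](N)(O)[OH:5]`

The ring of four reacting atoms at the saddle point consists of O5, C7, C6 and C8, in this reaction: `C=[C:8]=[C:6](O)[C:7](N)(O)[OH:5]>>C=[C:8]([OH:5])/[C:6](O)=[C:7](\N)O`. In this step, as in every member of its class, a carbon-oxygen bond forms, a carbon-oxygen bond breaks, a carbon-carbon single bond becomes a double bond and a carbon-carbon double bond becomes a single bond; the members are steps that start from one molecule, all from two public data sets and recomputed here. In the steps of one class the same bonds change and the same ones share an atom; the members have at most 10 non-hydrogen atoms. The reactant is an allene with a saturated carbon on one end of its cumulated chain. C8, the central carbon of the allene, bears no hydrogen: it is doubly bonded to a terminal methylene group and doubly bonded to C6. C6 bears a hydroxyl group and a single bond to C7. C7 carries three groups beyond C6: an amino group, a hydroxyl group and a second hydroxyl group, whose oxygen is O5. C8-O5 forms and C7-O5 breaks, in the same step in which C6-C8 drops to a single bond and C6-C7 rises to a double bond. The product is a diene: on C8 stands the new hydroxyl group of O5, and the new double bond C6-C7 links a carbon bearing a hydroxyl group to a carbon bearing an amino group and a hydroxyl group, with the amino group and C8 drawn on the same side of it. B3LYP-D3(BJ)/def2-SVP, gas phase, for energies, geometries and harmonic frequencies alike; in this class one molecule passes through the saddle point, and both barriers count from the minimum at the reactant end of the path. No vibration is ever at rest; what all of them keep at absolute zero is the zero-point energy, and its change enters the barrier. In electronic energy the barrier is 59.1 kcal/mol, with zero-point energy 56.9 kcal/mol: this step's correction comes to -2.2 kcal/mol. In the 284 steps counted for this class the median correction is -2.5 kcal/mol, four in five from -3.2 kcal/mol to -1.6 kcal/mol; this step's correction lies inside that range. An estimate for a further step of the class: its electronic barrier with 2.5 kcal/mol taken off, give or take 0.9 kcal/mol; at least four counted steps in five bear that out. Here: 59.1 kcal/mol less 2.5 kcal/mol leaves 56.6 kcal/mol, against 56.9 kcal/mol computed: 0.3 kcal/mol apart, inside the margin.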